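Let us start with what sits on the reacting atoms, and put the step on the board: `CO[C:6](C)=[C:7]=O.COCC[CH:9]=[O:1]>>COCC[C@H:9]1[C@@:6](C)(OC)[C:7](=O)[O:1]1`. C6 carries a methoxy group and a methyl group, and it is double-bonded to C7, which carries the ketene oxygen. In the other molecule, C9 is an aldehyde carbon with one hydrogen and a two-carbon chain that ends in a methoxy group, and O1 is its carbonyl oxygen. The step drawn here, read from left to right, is a [2+2] cycloaddition of a ketene with a carbonyl compound to a beta-lactone. We see C6-C9 and C7-O1 as the new bonds, while C6-C7 and C9-O1 each drop to a single bond. The product as drawn holds a four-membered ring with a carbonyl group on it.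

From these structures the forecaster reasoned that the methoxy group on C6 would make that carbon a willing partner for C9. It judged the chain on C9 to be a plain alkyl group that would leave C9 an ordinary aldehyde carbon. The forecaster argued that the distortion of both partners and the poor overlap of two part-formed bonds would stand against that help. For the whole step the forecaster reasoned that gaining two new single bonds for two pi bonds should pay well, but it also expected the small ring and the strong carbonyl pi bond given up to take back part of that gain.

Before any energy goes on the board, the level is ωB97M-V/def2-TZVP//B3LYP-D3(BJ)/def2-SVP in the gas phase and the energies are given in electronic energy, unless something else is named; a barrier is counted from the separated molecules. For this saddle point the calculation finds a barrier in electronic energy above the separated molecules at ωB97M-V/def2-TZVP//B3LYP-D3(BJ)/def2-SVP in the gas phase that comes to 21.0 kcal/mol. The blind forecast of 32.0 kcal/mol for the barrier in electronic energy above the separated molecules at ωB97M-V/def2-TZVP//B3LYP-D3(BJ)/def2-SVP in the gas phase lies 11.0 kcal/mol over the calculated value.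

With the zero-point term we reach a barrier in electronic energy with zero-point energy above the separated molecules at ωB97M-V/def2-TZVP//B3LYP-D3(BJ)/def2-SVP in the gas phase that comes to 22.3 kcal/mol. For the enthalpy we write a barrier in enthalpy above the separated molecules at ωB97M-V/def2-TZVP//B3LYP-D3(BJ)/def2-SVP in the gas phase that comes to 21.5 kcal/mol. The free energy of activation is the difference in Gibbs free energy between the saddle point and its starting state, the quantity that fixes a rate constant. The harmonic treatment yields a barrier in free energy (harmonic, 1 atm) above the separated molecules at ωB97M-V/def2-TZVP//B3LYP-D3(BJ)/def2-SVP in the gas phase that comes to 35.3 kcal/mol. Treating the low modes after Grimme, we arrive at a barrier in free energy (low modes after Grimme, 1 atm) above the separated molecules at ωB97M-V/def2-TZVP//B3LYP-D3(BJ)/def2-SVP in the gas phase that comes to 36.3 kcal/mol. The standard state comes next, and we write a barrier in free energy (harmonic, 1 M) above the separated molecules at ωB97M-V/def2-TZVP//B3LYP-D3(BJ)/def2-SVP in the gas phase that comes to 33.4 kcal/mol and a barrier in free energy (low modes after Grimme, 1 M) above the separated molecules at ωB97M-V/def2-TZVP//B3LYP-D3(BJ)/def2-SVP in the gas phase that comes to 34.4 kcal/mol.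

Now we move the zero. Next on the board comes a barrier in electronic energy above the complex of the two partners at ωB97M-V/def2-TZVP//B3LYP-D3(BJ)/def2-SVP in the gas phase that comes to 23.5 kcal/mol. With the low modes after Grimme, the same zero carries a barrier in free energy (low modes after Grimme, 1 atm) above the complex of the two partners at ωB97M-V/def2-TZVP//B3LYP-D3(BJ)/def2-SVP in the gas phase that comes to 25.9 kcal/mol.

Last, we ask where the step leads. The separated molecules show a -44.8 kcal/mol reaction energy in electronic energy between the separate, relaxed molecules of the two sides at ωB97M-V/def2-TZVP//B3LYP-D3(BJ)/def2-SVP in the gas phase. The blind forecast of -24.0 kcal/mol for the reaction energy in electronic energy between the separate, relaxed molecules of the two sides at ωB97M-V/def2-TZVP//B3LYP-D3(BJ)/def2-SVP in the gas phase lies 20.8 kcal/mol over the calculated value. The path has a -37.8 kcal/mol reaction energy in electronic energy between the minima at the two ends of the path at ωB97M-V/def2-TZVP//B3LYP-D3(BJ)/def2-SVP in the gas phase. The same path has a -35.2 kcal/mol reaction energy in electronic energy between the minima at the two ends of the path at B3LYP-D3(BJ)/def2-SVP in the gas phase.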